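Take the reaction as drawn, and read off which groups sit on or next to the reacting atoms: `O=[S@@:1](c1cc(F)cc(F)c1)[O:8][CH2:3][C:2]#[CH:9]>>O=[S@:1](c1cc(F)cc(F)c1)([CH:9]=[C:2]=[CH2:3])=[O:8]`. As drawn, from left to right, this step is a [2,3] rearrangement of a propargyl sulfinate to an allenyl sulfone. What does sulfur carry on the left? S1 holds an oxo oxygen, a phenyl ring with a fluorine on each meta position, and O8. O8 is bonded to C3, a methylene carbon, and C3 is joined to C2, the inner carbon of the alkyne, whose terminal carbon C9 bears one hydrogen. And on the right? You find a sulfone: S1 holds two oxygens, O8 among them, the aryl ring and C9, while C9, C2 and C3 make up an allene that ends in a methylene carbon at C3. Which bonds change? C3-O8 breaks and C9-S1 forms, in the same step. C2-C3 rises to a double bond, and O8-S1 rises to a double bond. C9-C2 is a triple bond on the left and a double bond on the right. Where do the reacting atoms stand at the saddle point? They form a ring of five atoms: S1, O8, C3, C2 and C9. The geometries are those optimised in the gas phase, and a solvent model enters by single-point energies on them; every barrier is taken from the reactant at its lowest located minimum; every barrier here is an electronic energy at B3LYP-D3(BJ)/def2-SVP. This step has a barrier of 33.1 kcal/mol in the gas phase and one of 32.2 kcal/mol in a conductor-like polarizable continuum model of toluene; the shift with the change of medium is -0.9 kcal/mol. With 79 steps of this class counted, the median of the shifts is -1.0 kcal/mol, and -1.6 kcal/mol to -0.7 kcal/mol is the span of eight in ten; this step is one of the counted; it lies within that span. When a further step of the class is taken up, to get the barrier in the conductor-like model of toluene, take 1.0 kcal/mol off the one in the gas phase, plus or minus 0.6 kcal/mol (so far does the span reach from its median); the margin is on the shift alone, not on how true the continuum model is; more than half of the median shift is margin here (0.6 kcal/mol of 1.0 kcal/mol): the direction carries to a further step, the size much less so. Worked through for this step, 33.1 kcal/mol less 1.0 kcal/mol equals 32.1 kcal/mol, and the calculation in the conductor-like model of toluene has 32.2 kcal/mol; the two lie 0.1 kcal/mol apart, inside the margin; without the 1.0 kcal/mol of the rule the gap is 0.9 kcal/mol.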